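`CC(C)(C)/[CH:9]=[CH:7]/[CH2:2][N:8]=[N+:6]=[N-:3]>>CC(C)(C)[C@@H:9]([CH:7]=[CH2:2])[N:3]=[N+:6]=[N-:8]`

`COc1ccc(/[CH:9]=[CH:7]/[CH2:2][N:8]=[N+:6]=[N-:3])cc1>>COc1ccc([C@H:9]([CH:7]=[CH2:2])[N:3]=[N+:6]=[N-:8])cc1`

The two reactions drawn here belong to one class: read from left to right, each is a [3,3]-sigmatropic shift of an allylic azide (Winstein rearrangement).

Single change between the two structures: the group on C9, tert-butyl in the tert-butyl member, 4-methoxyphenyl in the 4-methoxyphenyl member. Everything else in the drawings is shared. Each reactant is a primary allylic azide: C2 is a methylene carbon carrying the azide through N8, the chain runs on through N6 to the terminal N3, and C2 is bonded to C7, which is double-bonded to C9. That double bond is drawn trans, and C9 carries one hydrogen plus the varied group. Bond changes, the same for both: N3-C9 forms, N8-C2 breaks, C7-C9 drops to a single bond and C2-C7 rises to a double bond. The varied group sits directly on C9, an atom that gains a bond. In the tert-butyl member it is attached through a quaternary carbon with three methyl groups. In the 4-methoxyphenyl member it is attached through a carbon of a benzene ring, with the methoxy group para to that carbon, further off from the reacting atoms. Products: secondary allylic azides. C9 is now a stereocentre bearing hydrogen, the varied group, the azide through N3, and C7; C7 and C2 make up a terminal vinyl group, and N8 is the free azide end.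

Two barriers that lie 1.0 kcal/mol or less apart count as too close to call; electronic energy and the gas phase apply to every barrier here; the geometries come from B3LYP-D3(BJ)/def2-SVP for both levels; either member's barrier starts from the reactant at its lowest located minimum. The tert-butyl member's barrier stands at 23.5 kcal/mol and the 4-methoxyphenyl member's at 24.6 kcal/mol at B3LYP-D3(BJ)/def2-SVP: the two lie 1.1 kcal/mol apart, and the tert-butyl member has the lower barrier. At B3LYP-D3(BJ)/def2-TZVP the barrier is 22.0 kcal/mol for the tert-butyl member and 21.8 kcal/mol for the 4-methoxyphenyl member; with 0.2 kcal/mol between the two, the barriers are too close to call. The tert-butyl member's barrier moves by -1.5 kcal/mol from B3LYP-D3(BJ)/def2-SVP to B3LYP-D3(BJ)/def2-TZVP, the 4-methoxyphenyl member's by -2.8 kcal/mol; the 4-methoxyphenyl member's barrier less the tert-butyl member's makes a gap of +1.1 kcal/mol before the change and of -0.2 kcal/mol after, a move of 1.3 kcal/mol. Over 106 counted pairs, made of 82 reactions of this class, a single barrier moves by a median of 2.3 kcal/mol, the gap of a pair by a median of 0.4 kcal/mol, signs left aside; eight of ten gaps stay within 0.9 kcal/mol; the order that is called at B3LYP-D3(BJ)/def2-SVP, in 92 pairs, stands at B3LYP-D3(BJ)/def2-TZVP in 86, is turned round in none and is too close to call in 6; the count takes in this pair too. Turning to a further pair of the class, the gap at B3LYP-D3(BJ)/def2-TZVP is estimated as the gap at B3LYP-D3(BJ)/def2-SVP, plus or minus 0.9 kcal/mol in eight cases of ten; against a gap's 0.4 kcal/mol, a barrier's own median move is 2.3 kcal/mol: twice as much or more; these numbers are on the change of level alone, not on how true either level is. The gap of this pair moves by 1.3 kcal/mol, which lies beyond the 0.9 kcal/mol that covers eight cases of ten; the tert-butyl member has the lower barrier at B3LYP-D3(BJ)/def2-SVP; at B3LYP-D3(BJ)/def2-TZVP the two are too close to call.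

How often such an estimate holds was counted on some computed cases of the class; for further cases it may hold less often.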